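`c1ccc([CH:1]=[N+:7]=[N-:9])cc1.FC(F)[C:2]#[CH:4]>>FC(F)[C:2]1=[CH:4][C@@H:1](c2ccccc2)[N:7]=[N:9]1`

`C[Si](C)(C)[CH:1]=[N+:7]=[N-:9].FC(F)[C:2]#[CH:4]>>C[Si](C)(C)[C@@H:1]1[N:7]=[N:9][C:2](C(F)F)=[CH:4]1`

One class holds both reactions shown: taken from left to right as drawn, either one is a 1,3-dipolar cycloaddition of a diazo compound to an alkyne.

Both the phenyl member and the trimethylsilyl member take the same alkyne, whose terminal carbon C4 bears a hydrogen and whose internal carbon C2 bears the difluoromethyl group, and in both the diazo unit runs from C1 through N7 to N9. Each left-hand side holds two separate molecules, the diazo compound and the alkyne. Each right-hand side holds one molecule, with a five-membered ring of C1, C4, C2, N9 and N7. The changes of bonding apply to both members alike. Two bonds form: C1-C4 and N9-C2. C1-N7 drops to a single bond. C4-C2, a triple bond on the left-hand side, is a double bond in the ring. The positive charge on N7 and the negative charge on N9 are drawn on the left-hand side alone; the ring carries no formal charges. The changed group is the substituent on C1: a phenyl ring, joined through one of its carbons, in the phenyl member, and a trimethylsilyl group, joined through silicon, in the trimethylsilyl member. On both sides of each reaction this group sits directly on C1, an atom whose bonds change.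

Two reaction energies within 1.0 kcal/mol of each other are too close to call; otherwise the more negative one is named as the lower; a reaction energy is, for both members, the difference between the separate, relaxed molecules of the two sides, left-hand side subtracted from right-hand side; the reaction energies compared are electronic ones, from the single level B3LYP-D3(BJ)/def2-SVP; the four numbers rest on the structures optimised in the gas phase. In the gas phase the phenyl member shows a reaction energy of -52.5 kcal/mol, the trimethylsilyl member one of -61.7 kcal/mol; the difference comes to 9.2 kcal/mol, and the lower value belongs to the trimethylsilyl member. The phenyl member's reaction energy in a conductor-like polarizable continuum model of acetonitrile amounts to -53.2 kcal/mol, the trimethylsilyl member's to -63.4 kcal/mol: a difference of 10.2 kcal/mol, and the trimethylsilyl member lies lower. On paper, the trimethylsilyl member's reaction forwards and the phenyl member's backwards add up to an exchange, whose energy is the trimethylsilyl member's reaction energy less the phenyl member's. From the gas phase to the conductor-like model of acetonitrile, -0.7 kcal/mol is the shift of the phenyl member's reaction energy and -1.7 kcal/mol that of the trimethylsilyl member's: the difference goes from -9.2 kcal/mol to -10.2 kcal/mol, a change of 1.0 kcal/mol. For this class the count runs over 329 pairs, which draw on 315 reactions: by size, reaction energies shift by 1.0 kcal/mol in the median and differences change by 0.6 kcal/mol; eight in ten differences change by no more than 1.6 kcal/mol; for the 261 pairs that can be ranked in the gas phase, the ranking in the conductor-like model of acetonitrile is the same in 227, reversed in none and too close to call in 34; that count includes this pair. Looking ahead to the next pair of this class, the difference in the gas phase is kept as the estimate in the conductor-like model of acetonitrile, with 1.6 kcal/mol either way covering eight cases out of ten; of the 261 ranked pairs the ranking survives in 227; one reaction energy alone shifts by 1.0 kcal/mol in the median, more than the 0.6 kcal/mol of a difference but short of double; agreement between the two settings is counted; the accuracy of the continuum model is a separate matter. For this pair the rule is off by 1.0 kcal/mol, a miss within the 1.6 kcal/mol that covers eight pairs in ten; in the gas phase as in the conductor-like model of acetonitrile, the lower reaction energy belongs to the trimethylsilyl member.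

How often such an estimate holds was counted on some computed cases of the class; for further cases it may hold less often.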